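`C[CH:6]1[N:4](N)[C:1](=O)[CH2:2]1`

With a methyl group on C6, an amino group on N4 and a carbonyl oxygen on C1, the step reads `C[CH:6]1[N:4](N)[C:1](=O)[CH2:2]1>>C/[CH:6]=[N:4]\N.O=[C:1]=[CH2:2]`. This step is classed by the bonds that change in it: a carbon-carbon bond breaks, a carbon-nitrogen bond breaks, a carbon-carbon single bond becomes a double bond and a carbon-nitrogen single bond becomes a double bond; the other members are steps that start from one molecule, taken from two public data sets and computed anew, that share this pattern. For the class it counts which bonds change and which of them share an atom, nothing else in the molecule; no member has more than 9 non-hydrogen atoms.

The reactant is a beta-lactam, a four-membered ring made up of the amide nitrogen N4, the carbonyl carbon C1, the methylene carbon C2 and the methine carbon C6. N4 is bonded to C1, to C6 and, outside the ring, to the nitrogen of the amino group. C6 carries the methyl group and one hydrogen and links N4 to C2. C1 links N4 to C2 along the other edge of the ring. Two ring bonds that share no atom break in the same step: C6-C2, between the methine and methylene carbons, and N4-C1, the amide bond. C2-C1 rises to a double bond, and C6-N4 rises to a double bond. One molecule gives two: the hydrazone of acetaldehyde, in which N4 bears the amino group and C6 the methyl group, and ketene, in which C1 bears the oxygen and C2 two hydrogens. At the saddle point of the step, C1, C2, N4 and C6 form a ring of four atoms.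

One level throughout, B3LYP-D3(BJ)/def2-SVP, gas phase, geometries and harmonic frequencies included; in this class one molecule passes through the saddle point; each barrier is taken from the minimum at the reactant end of the path. Zero-point energy is what a molecule's vibrations keep at absolute zero; a barrier takes in its change from starting point to saddle point. A correction of -3.1 kcal/mol leads from this step's barrier of 62.7 kcal/mol in electronic energy to 59.6 kcal/mol with zero-point energy. 77 steps counted for the class: a median correction of -3.1 kcal/mol, four in five between -3.9 kcal/mol and -1.9 kcal/mol; this step's correction lies inside that range. An estimate for a further step of the class: its electronic barrier with 3.1 kcal/mol taken off, give or take 1.2 kcal/mol; at least four counted steps in five bear that out. Checked on this step itself: 59.6 kcal/mol from the rule, 59.6 kcal/mol from the calculation, a distance of 0.0 kcal/mol, inside the margin.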